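The forecaster could see the structures, the bonds that change, the level and the medium, and it could see no number of the calculation. The reaction as drawn is `C[C:7](=[O:4])[C:1](c1cccnc1)=[C:8]=[O:10].[CH:3]#[CH:5]>>C[c:7]1[o:4][cH:3][cH:5][c:8](=[O:10])[c:1]1-c1cccnc1`.

The step drawn here, read from left to right, is a [4+2] cycloaddition of an alpha-oxoketene with an alkyne to a 4H-pyran-4-one.

Partner A is `C[C:7](=[O:4])[C:1](=[C:8]=[O:10])c1cccnc1`, which bears C1, O4, C7, C8 and O10, and partner B is `[CH:3]#[CH:5]`, which bears C3 and C5.

What do the structures show? In partner A, O4 is double-bonded to C7, which bears a methyl group and is joined to C1. C1 carries a pyridyl ring and is double-bonded to C8, and C8 is double-bonded to O10. Partner B holds a triple bond between C3 and C5. Two bonds form, O4-C3 and C8-C5. The product has a six-membered ring with one ring oxygen and a carbonyl group at C8.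

How should the two new bonds look at the transition state? The forecaster reasoned that C8 was the most electrophilic site, flanked by O10 and the enone. It expected acetylene to attack C8, so that C8-C5 should be well advanced at the saddle point. The forecaster expected O4-C3 to stay long, since the carbonyl oxygen should be a much less nucleophilic partner.

How high should the barrier be? The forecaster judged acetylene a poor dienophile with a stiff pi system, and it reasoned that the barrier should suffer for that. It expected the very electrophilic ketene to work against this.

Where on the path should the saddle point sit? The forecaster expected a strongly downhill step with a poor dienophile, and it concluded that the transition state should be central.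

How many stages does the calculation find? The path has a single stage.

Which lengths does the saddle point have? The optimised structure has C8-C5 measuring 2.07 Å at the transition state. The forecast of 2.10 Å for C8-C5 was 0.03 Å too long, which counts as a hit. On the oxygen side, the same structure has O4-C3 measuring 2.18 Å. The forecast of 2.50 Å for O4-C3 was 0.32 Å too long. The finished ring has C8-C5 measuring 1.47 Å at the product end of the path and O4-C3 measuring 1.35 Å.

The next question concerns the bonding at that point. Bond orders are Wiberg bond orders in the IAO basis and charges are IAO charges, at B3LYP-D3(BJ)/def2-SVP. On that scale, the bond order of C8-C5 at the transition state, 0.33, is larger than that of O4-C3, 0.19. Measured along the path, O4-C3 has made 16% of its change in bond order at the transition state, and C8-C5 has made 31% of its change in bond order. On average the two forming bonds stand at 24% of their change in bond order. The blind forecast that the transition state would be central does not hold: the saddle point is early.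

What happens in the bonds already present? Around C7, the computed structure has an O4-C7 bond order of 1.62 at the transition state and a C7-C1 bond order of 1.19. Around C8, it has a C1-C8 bond order of 1.38 and a C8-O10 bond order of 1.96. The acetylene unit has a C3-C5 bond order of 2.54.

What charges do the atoms of the new bonds carry? C8 has a charge of 0.50 e on C8 at the reactant end of the path and a charge of 0.43 e on C8 at the transition state. C5 has a charge of -0.21 e on C5 at the reactant end of the path and a charge of -0.24 e on C5 at the transition state. O4 has a charge of -0.46 e on O4 at the reactant end of the path and a charge of -0.44 e on O4 at the transition state. C3 has a charge of -0.19 e on C3 at the reactant end of the path and a charge of -0.04 e on C3 at the transition state.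

Energies come next. The level is ωB97M-V/def2-TZVP//B3LYP-D3(BJ)/def2-SVP in the gas phase and the energies are given in electronic energy, unless something else is named; a barrier is counted from the separated molecules.

What does it cost to distort each partner to its saddle geometry? The electronic distortion energy of partner B at B3LYP-D3(BJ)/def2-SVP in the gas phase, 7.3 kcal/mol, is smaller than that of partner A, 18.7 kcal/mol. Next comes an electronic interaction energy of -8.7 kcal/mol between the two distorted partners at the transition state at B3LYP-D3(BJ)/def2-SVP in the gas phase.

What separates the two ends of the step? The calculation gives a reaction energy of -60.1 kcal/mol in electronic energy between the separate, relaxed molecules of the two sides at ωB97M-V/def2-TZVP//B3LYP-D3(BJ)/def2-SVP in the gas phase.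

The last question is the height of the climb. The barrier in electronic energy above the separated molecules in the gas phase, always with the saddle point and the minima on both sides as optimised at B3LYP-D3(BJ)/def2-SVP, comes to 17.2 kcal/mol at B3LYP-D3(BJ)/def2-SVP, 24.8 kcal/mol at M06-2X/def2-TZVP, 18.5 kcal/mol at PBE0-D3(BJ)/def2-TZVP, 23.0 kcal/mol at ωB97X-D/6-311+G(d,p) and 23.4 kcal/mol at ωB97M-V/def2-TZVP. The blind forecast of 26.0 kcal/mol for the barrier in electronic energy above the separated molecules at ωB97M-V/def2-TZVP//B3LYP-D3(BJ)/def2-SVP in the gas phase was 2.6 kcal/mol too high.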